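`C[N-:6][N+:7]#[C:5]C(F)(F)F.N#C[C:4]#[C:2]C#N`

Two bonds have to be made: C5-C4 forms and N6-C2 forms. Nothing is broken outright as drawn. That is all the bookkeeping there is, and it is worth checking against the structures before any number is asked for.

The first partner is `C[N-:6][N+:7]#[C:5]C(F)(F)F`. Here N6 carries a methyl group and a formal negative charge, N7 carries a formal positive charge, and C5 carries the trifluoromethyl group. The second partner is `N#C[C:4]#[C:2]C#N`, a carbon-carbon triple bond with one cyano group on C4 and one on C2. The product is `C[n:6]1[n:7][c:5](C(F)(F)F)[c:4](C#N)[c:2]1C#N`, a ring of five atoms as drawn, in which C5 is joined to C4 and N6 to C2. In the drawing, C5-N7 is a triple bond on the reactant side and C4-C2 is a triple bond as well; in the product both are ring bonds. At the transition state the reacting atoms form a ring of five atoms.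

What has to be known? Where do the atoms stand at the reactant end of the path, and what does that position cost? Where along the path does the transition state lie? How high is the barrier? Do the two new bonds change in one go or in separate stages, and how far has each come at the top? Where does the path end?

Each of these needs a convention, so that comes first. For the energies, the level is B3LYP-D3(BJ)/def2-SVP in the gas phase and the energies are given in electronic energy, unless something else is named; a barrier is counted from the complex of the two partners. For the bonds, by bond order is meant the Wiberg bond order in the IAO basis.

Now to the reactant end, with an eye on the two gaps that have to close. The calculation finds that at 3% of the stretch of the path in which the bonds change the electronic energy at B3LYP-D3(BJ)/def2-SVP in the gas phase is 4.2 kcal/mol above the complex of the two partners, with C5-C4 at 2.56 Å (bond order 0.09), N6-C2 at 2.63 Å (0.07).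

The next thing to ask is where the top is. On this path the transition state lies at 23% of the stretch of the path in which the bonds change. A sceptic wants this judged by the bonds themselves, and judged by how far the bond changes have come, the transition state is early.

How high is that top? The path itself has a barrier in electronic energy above the complex of the two partners at B3LYP-D3(BJ)/def2-SVP in the gas phase that comes to 6.1 kcal/mol. One functional is one opinion, and a second is at hand on the same geometry: a barrier in electronic energy above the complex of the two partners at ωB97M-V/def2-TZVP//B3LYP-D3(BJ)/def2-SVP in the gas phase that comes to 7.4 kcal/mol.

Is either new bond further on than the other at that point? In the computed bond orders, C5-C4 and N6-C2 are about equally far along at the transition state. Does the path beyond the top hold a pause, a second act? As for its shape, along the path the bonds change in one stage. The midpoints of the two changes can be located as well: C5-C4 is half changed at 50% of the stretch of the path in which the bonds change, and N6-C2 is half changed at 61% of that stretch.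

What remains is the product end. The things to look at there are again the two distances that were gaps at the outset, their bond orders, and the energy against the same zero. In the optimised path, at 97% of the stretch of the path in which the bonds change the electronic energy at B3LYP-D3(BJ)/def2-SVP in the gas phase is 79.8 kcal/mol below the complex of the two partners, with C5-C4 at 1.48 Å (bond order 1.21), N6-C2 at 1.46 Å (1.15).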